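`Cl[B:8](Cl)[CH2:2]/[CH:3]=[CH:7]/c1ccncc1>>Cl[B:8](Cl)[C@@H:7](c1ccncc1)[CH:3]=[CH2:2]`

`N#CC/[CH:7]=[CH:3]/[CH2:2][B:8](Cl)Cl>>N#CC[C@H:7]([CH:3]=[CH2:2])[B:8](Cl)Cl`

The two reactions shown share their class: either one, taken from left to right as drawn, is a 1,3-borotropic shift of an allylboron compound.

Same in both: B8 with its two chlorines and the three-carbon chain C2, C3, C7. On the left-hand side of each reaction, B8 is bonded to C2, a methylene end; C2 is joined to C3 by a single bond, and C3 to C7 by a trans double bond. On the right-hand side, B8 is bonded to C7, now a stereocentre, and C2 is a terminal methylene double-bonded to C3. For both members, then, B8-C7 forms and B8-C2 is lost. C2-C3 rises to a double bond. C3-C7 drops to a single bond. The changed group is the one on C7. In the 4-pyridyl member it is a pyridine ring, attached through the carbon opposite the ring nitrogen; in the cyanomethyl member it is a methylene carrying a cyano group. On both sides it sits directly on C7, an atom whose bonds change: on the left-hand side at the alkene end, with C3 between it and C2; on the right-hand side on the carbon that holds B8. The ring nitrogen and the cyano group stand further off, on neither of the atoms whose bonds change.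

Two reaction energies within 1.0 kcal/mol of each other are too close to call; otherwise the more negative one is named as the lower; neither kind of energy has structures of its own: structures and harmonic frequencies are those of B3LYP-D3(BJ)/def2-SVP; the four reaction energies are computed at B3LYP-D3(BJ)/def2-SVP for the gas phase; both reaction energies are defined alike: the difference between the reactant and the product, each at its lowest located minimum, with the left-hand side subtracted; in the zero-point-corrected energy each molecule's electronic energy is raised by the zero-point energy of its harmonic vibrations.

In electronic energy the reaction energy of the 4-pyridyl member is 6.0 kcal/mol and that of the cyanomethyl member 1.7 kcal/mol, so that the cyanomethyl member lies 4.3 kcal/mol lower.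

The 4-pyridyl member's reaction energy in the zero-point-corrected energy amounts to 5.8 kcal/mol, the cyanomethyl member's to 1.9 kcal/mol; the two differ by 3.9 kcal/mol, with the cyanomethyl member the lower.

Run the cyanomethyl member's reaction forwards and the 4-pyridyl member's backwards, on paper: the energy of that exchange is the cyanomethyl member's reaction energy less the 4-pyridyl member's.

The 4-pyridyl member's reaction energy shifts by -0.2 kcal/mol between electronic energy and the zero-point-corrected energy; the cyanomethyl member's shifts by +0.2 kcal/mol; that takes the difference from -4.3 kcal/mol to -3.9 kcal/mol: a change of 0.4 kcal/mol.

From 93 reactions of this class 128 pairs were formed and counted: 0.4 kcal/mol is the median size of a difference's change, 0.2 kcal/mol that of a reaction energy's shift; in eight pairs out of ten the change is 0.5 kcal/mol or less; for the 103 pairs that can be ranked in electronic energy, the ranking in the zero-point-corrected energy is the same in 102, reversed in none and too close to call in 1; this pair is one of the pairs counted for the class.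

For a pair of the class that was not counted, no correction is applied: the difference in electronic energy is taken over in the zero-point-corrected energy, and eight times out of ten that misses by 0.5 kcal/mol or less; in 102 of the 103 ranked pairs the lower member stays the same; for a single reaction energy the median shift, 0.2 kcal/mol, is not above the 0.4 kcal/mol by which a difference changes; whether the harmonic treatment is right in itself, these counts do not say.

Carried over unchanged, this pair's difference would be off by 0.4 kcal/mol, within the 0.5 kcal/mol allowed; the ranking is the same both times: the cyanomethyl member lies lower in electronic energy and in the zero-point-corrected energy.

How often such an estimate holds was counted on some computed cases of the class; for further cases it may hold less often.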